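In `CC(C)(C)[N+:1](=[CH2:8])[O-:3].FC(F)(F)OC[C:9]#[CH:7]>>CC(C)(C)[N:1]1[CH2:8][CH:7]=[C:9](COC(F)(F)F)[O:3]1`, the nitrogen N1 carries a tert-butyl group and a double bond to the methylene end C8, and it also holds the formally negative oxygen O3. On the alkyne, the end C7 bears a hydrogen, whereas C9 carries a methylene group linked through oxygen to the trifluoromethyl group. As drawn, from left to right, this step is a 1,3-dipolar cycloaddition of a nitrone to an alkyne. As drawn, C8-C7 and O3-C9 are the two new bonds, C8-N1 drops to a single bond, C7-C9 drops to a double bond, and N1, C8, C7, C9 and O3 end up in a ring of five atoms.

How high is the climb to that ring? The forecaster reasoned that the alkyne had to distort its linear geometry and should carry a barrier above that of a corresponding alkene. The substituent on C9 was thought to activate the alkyne only mildly. It expected a clearly exothermic step because a weak nitrone pi bond and an alkyne pi bond were traded for two new sigma bonds.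

What follows is electronic energy at ωB97M-V/def2-TZVP on geometries from B3LYP-D3(BJ)/def2-SVP in the gas phase, with each barrier counted from the separated molecules, wherever nothing else is named. The calculation arrives at a barrier of 8.6 kcal/mol at ωB97M-V/def2-TZVP//B3LYP-D3(BJ)/def2-SVP in the gas phase, in electronic energy, above the separated molecules. The blind forecast of 16.0 kcal/mol for the barrier in electronic energy above the separated molecules at ωB97M-V/def2-TZVP//B3LYP-D3(BJ)/def2-SVP in the gas phase lies 7.4 kcal/mol over the calculated value.

This figure depends on where the count begins. A second starting point stands beside the first, and the same saddle point carries a barrier of 15.8 kcal/mol at ωB97M-V/def2-TZVP//B3LYP-D3(BJ)/def2-SVP in the gas phase, in electronic energy, above the complex of the two partners. The geometry's own level gives the distance between the two zeros. Counted from the complex of the two partners the barrier in electronic energy at B3LYP-D3(BJ)/def2-SVP in the gas phase is 8.7 kcal/mol higher than counted from the separated molecules. Keep basis-set superposition in mind: with a double-zeta basis, partners that sit close use each other's basis functions, so the complex and the saddle point both come out a few kcal/mol too low relative to the separated molecules.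

The level of theory is the next thing to vary, with the structures left as they are. One set of structures, the saddle point and the minima on both sides as optimised at B3LYP-D3(BJ)/def2-SVP, gives a barrier in electronic energy above the separated molecules in the gas phase of 3.7 kcal/mol at B3LYP-D3(BJ)/def2-SVP, 5.9 kcal/mol at PBE0-D3(BJ)/def2-TZVP, 10.3 kcal/mol at ωB97X-D/def2-TZVP and 8.6 kcal/mol at ωB97M-V/def2-TZVP. Set against B3LYP-D3(BJ)/def2-SVP, PBE0-D3(BJ)/def2-TZVP//B3LYP-D3(BJ)/def2-SVP raises the barrier, counted from the separated molecules, by 2.2 kcal/mol; both barriers are in electronic energy in the gas phase. Likewise, set against B3LYP-D3(BJ)/def2-SVP, ωB97X-D/def2-TZVP//B3LYP-D3(BJ)/def2-SVP raises the barrier, counted from the separated molecules, by 6.6 kcal/mol; both barriers are in electronic energy in the gas phase.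

There remains the place where the step leads. The path ends with a reaction energy of -45.4 kcal/mol at ωB97M-V/def2-TZVP//B3LYP-D3(BJ)/def2-SVP in the gas phase, in electronic energy, between the minima at the two ends of the path. The same path shows a reaction energy of -43.4 kcal/mol at B3LYP-D3(BJ)/def2-SVP in the gas phase, in electronic energy, between the minima at the two ends of the path. The two sides show a reaction energy of -53.0 kcal/mol at ωB97M-V/def2-TZVP//B3LYP-D3(BJ)/def2-SVP in the gas phase, in electronic energy, between the separate, relaxed molecules of the two sides. The blind forecast of -40.0 kcal/mol for the reaction energy in electronic energy between the separate, relaxed molecules of the two sides at ωB97M-V/def2-TZVP//B3LYP-D3(BJ)/def2-SVP in the gas phase lies 13.0 kcal/mol over the calculated value.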